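As drawn, `O=[C:9]=[CH:7]Cl` carries a chlorine and a hydrogen on C7, and C7 is doubly bonded to C9, the carbon that also holds the terminal oxygen. The partner `CC(C)(C)[CH:2]=[O:3]` places a tert-butyl group and a hydrogen on C2, which is doubly bonded to O3. Two bonds form, C7-C2 and C9-O3, while C7-C9 drops to a single bond and C2-O3 drops to a single bond. The product `CC(C)(C)[C@@H]1OC(=O)[C@H]1Cl` is a four-membered ring containing an ester group, with the chlorine and the tert-butyl group on neighbouring ring carbons.

The forecaster pictured a polar, asynchronous closure in which O3 would attack C9 and the C7-C2 bond would form afterwards. It reasoned that the chlorine on C7 should make that attack easier. It expected such an uncatalysed closure to be slow all the same. For the whole reaction, the forecaster reasoned that two pi bonds would become two sigma bonds and that the new four-membered ring would eat into that gain. The forecaster judged that the tert-butyl group would take something further from it, and it concluded that the net change should stay clearly exothermic.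

Two quantities are now at issue, the climb to the saddle point and the energy of the whole step. The level is ωB97M-V/def2-TZVP//B3LYP-D3(BJ)/def2-SVP in the gas phase and the energies are given in electronic energy, unless something else is named; a barrier is counted from the separated molecules. For the climb, the calculation arrives at a 15.9 kcal/mol barrier in electronic energy above the separated molecules at ωB97M-V/def2-TZVP//B3LYP-D3(BJ)/def2-SVP in the gas phase. The blind forecast of 27.0 kcal/mol for the barrier in electronic energy above the separated molecules at ωB97M-V/def2-TZVP//B3LYP-D3(BJ)/def2-SVP in the gas phase lies 11.1 kcal/mol over the calculated value. The step as a whole comes to a -38.7 kcal/mol reaction energy in electronic energy between the separate, relaxed molecules of the two sides at ωB97M-V/def2-TZVP//B3LYP-D3(BJ)/def2-SVP in the gas phase. The blind forecast of -24.0 kcal/mol for the reaction energy in electronic energy between the separate, relaxed molecules of the two sides at ωB97M-V/def2-TZVP//B3LYP-D3(BJ)/def2-SVP in the gas phase lies 14.7 kcal/mol over the calculated value.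

The same saddle point can also be quoted at other levels of theory while its structure stays fixed. On the geometries optimised at B3LYP-D3(BJ)/def2-SVP, the saddle point's and those of the minima on both sides, the barrier in electronic energy above the separated molecules in the gas phase comes to 11.7 kcal/mol at B3LYP-D3(BJ)/def2-SVP, 16.5 kcal/mol at M06-2X/6-311+G(d,p), 15.3 kcal/mol at ωB97X-D/def2-SVP and 15.9 kcal/mol at ωB97M-V/def2-TZVP. Taking these one at a time, in electronic energy in the gas phase, the change from B3LYP-D3(BJ)/def2-SVP to M06-2X/6-311+G(d,p)//B3LYP-D3(BJ)/def2-SVP raises the barrier, counted from the separated molecules, by 4.8 kcal/mol. Likewise, in electronic energy in the gas phase, the change from B3LYP-D3(BJ)/def2-SVP to ωB97X-D/def2-SVP//B3LYP-D3(BJ)/def2-SVP raises the barrier, counted from the separated molecules, by 3.5 kcal/mol.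

The medium is the last thing varied here. Going from the gas phase to a conductor-like polarizable continuum model of toluene at B3LYP-D3(BJ)/def2-SVP, in electronic energy, moves the barrier, counted from the separated molecules, by 0.5 kcal/mol, which counts as about the same. Going from the gas phase to the SMD (solvation model based on density) continuum model of toluene at B3LYP-D3(BJ)/def2-SVP, in electronic energy, moves the barrier, counted from the separated molecules, by 0.8 kcal/mol, which counts as about the same. Finally, going from the gas phase to the SMD (solvation model based on density) continuum model of acetonitrile at B3LYP-D3(BJ)/def2-SVP, in electronic energy, lowers the barrier, counted from the separated molecules, by 2.1 kcal/mol.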